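Let us start with what all four paths share. The same two molecules stand on the board every time: the dipole `CC(=O)/[CH:3]=[N+:7](\C)[CH2-:2]` and the alkene `C=CC[CH:4]=[CH2:9]`. In the dipole, N7 is bonded to C2, to C3 and to a methyl group, and it has the formal positive charge, while C2 has the formal negative charge. C3 carries the acetyl group. In the alkene, C4 and C9 are the ends of the double bond that reacts, and C4 carries the allyl group. The other double bond stays as drawn in every product. Every path joins the two molecules by two new bonds, and every drawn product has a five-membered ring with one nitrogen.

The fork lies in which end meets which. One connection runs like this: `CC(=O)/[CH:3]=[N+:7](\C)[CH2-:2].C=CC[CH:4]=[CH2:9]>>C=CC[C@H:4]1[C@H:3](C(C)=O)[N:7](C)[CH2:2][CH2:9]1`. Here C3-C4 forms and C2-C9 forms, and the two substituted carbons are bonded in the ring. The other connection runs like this: `CC(=O)/[CH:3]=[N+:7](\C)[CH2-:2].C=CC[CH:4]=[CH2:9]>>C=CC[C@H:4]1[CH2:2][N:7](C)[C@H:3](C(C)=O)[CH2:9]1`. Here C3-C9 forms and C2-C4 forms, and the two substituted carbons stand apart in the ring. Each connection goes by two names: in endo the allyl group points to the side of the dipole's middle atom, and in exo away from it. On every path, C4-C9 and C3-N7 each drop to a single bond.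

That leaves us with two questions on the board. How far have the new bonds come at each transition state? And how high is each barrier?

We need a yardstick for the bonds: bond orders are Wiberg bond orders in the IAO basis, at B3LYP-D3(BJ)/def2-SVP. We begin with the exo substituted carbons bonded path, where C3-C4 stands at 24% of its change in bond order at the transition state of the exo substituted carbons bonded path, and C2-C9 stands at 34% of its change in bond order. Taking both bonds at once, the two forming bonds have made 29% of their change in bond order on average, and the path shows a synchronicity of 0.81 at the transition state of the exo substituted carbons bonded path.

Now we move to the endo twin of that connection, where C3-C4 stands at 24% of its change in bond order at the transition state of the endo substituted carbons bonded path, and C2-C9 stands at 37% of its change in bond order. Here the two forming bonds have made 31% of their change in bond order on average, and we note a synchronicity of 0.80 at the transition state of the endo substituted carbons bonded path.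

We switch to the other connection and its exo shape, where C3-C9 stands at 25% of its change in bond order at the transition state of the exo substituted carbons apart path, and C2-C4 stands at 31% of its change in bond order. On this path the two forming bonds have made 28% of their change in bond order on average, alongside a synchronicity of 0.88 at the transition state of the exo substituted carbons apart path.

The endo shape remains, and there C3-C9 stands at 26% of its change in bond order at the transition state of the endo substituted carbons apart path, and C2-C4 stands at 34% of its change in bond order. We write down that the two forming bonds have made 30% of their change in bond order on average, next to a synchronicity of 0.86 at the transition state of the endo substituted carbons apart path. Looking back along the board, the transition state is early in all four paths.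

Now for the energies. The setting, unless another is named: electronic energy, ωB97M-V/def2-TZVP//B3LYP-D3(BJ)/def2-SVP, the gas phase, with a barrier measured from the separated molecules. We put the four barriers in one line: in rising order of the barrier in electronic energy above the separated molecules at ωB97M-V/def2-TZVP//B3LYP-D3(BJ)/def2-SVP in the gas phase: the exo substituted carbons bonded path, 4.3 kcal/mol, and the endo substituted carbons apart path, 4.5 kcal/mol, and the exo substituted carbons apart path, 4.8 kcal/mol, and the endo substituted carbons bonded path, 5.1 kcal/mol, about the same.

Can we name a winner from that line? The exo substituted carbons bonded path and the endo substituted carbons apart path lie too close to name a winner, and the barrier in electronic energy above the separated molecules at ωB97M-V/def2-TZVP//B3LYP-D3(BJ)/def2-SVP in the gas phase of the exo substituted carbons bonded path and that of the endo substituted carbons apart path lie 0.2 kcal/mol apart, which counts as about the same. For the remaining two pairs, the barrier in electronic energy above the separated molecules at ωB97M-V/def2-TZVP//B3LYP-D3(BJ)/def2-SVP in the gas phase of the exo substituted carbons bonded path and that of the exo substituted carbons apart path lie 0.5 kcal/mol apart, which counts as about the same, and the barrier in electronic energy above the separated molecules at ωB97M-V/def2-TZVP//B3LYP-D3(BJ)/def2-SVP in the gas phase of the exo substituted carbons bonded path and that of the endo substituted carbons bonded path lie 0.8 kcal/mol apart, which counts as about the same. Across the series the calculation gives a range of 0.8 kcal/mol between the lowest and the highest value of the barrier in electronic energy above the separated molecules at ωB97M-V/def2-TZVP//B3LYP-D3(BJ)/def2-SVP in the gas phase in the series.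

What is the reaction energy of each ring closure? The exo connection with the substituted carbons bonded comes to a reaction energy of -62.3 kcal/mol in electronic energy between the separate, relaxed molecules of the two sides at ωB97M-V/def2-TZVP//B3LYP-D3(BJ)/def2-SVP in the gas phase on the exo substituted carbons bonded path. Its endo twin has a reaction energy of -60.4 kcal/mol in electronic energy between the separate, relaxed molecules of the two sides at ωB97M-V/def2-TZVP//B3LYP-D3(BJ)/def2-SVP in the gas phase on the endo substituted carbons bonded path. On the other connection we write a reaction energy of -61.6 kcal/mol in electronic energy between the separate, relaxed molecules of the two sides at ωB97M-V/def2-TZVP//B3LYP-D3(BJ)/def2-SVP in the gas phase on the exo substituted carbons apart path. Next to it stands a reaction energy of -60.7 kcal/mol in electronic energy between the separate, relaxed molecules of the two sides at ωB97M-V/def2-TZVP//B3LYP-D3(BJ)/def2-SVP in the gas phase on the endo substituted carbons apart path.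

One last line goes on the board, the barriers from the method that built the geometries. We start again with a barrier of 0.4 kcal/mol in electronic energy above the separated molecules at B3LYP-D3(BJ)/def2-SVP in the gas phase on the exo substituted carbons bonded path. Next comes a barrier of 0.7 kcal/mol in electronic energy above the separated molecules at B3LYP-D3(BJ)/def2-SVP in the gas phase on the endo substituted carbons apart path. Then we add a barrier of 1.4 kcal/mol in electronic energy above the separated molecules at B3LYP-D3(BJ)/def2-SVP in the gas phase on the exo substituted carbons apart path. The line closes with a barrier of 0.9 kcal/mol in electronic energy above the separated molecules at B3LYP-D3(BJ)/def2-SVP in the gas phase on the endo substituted carbons bonded path.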